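Start with what the forecaster could see, and what it could not. It had the two structures, the bonds that change, the level and the medium, and it saw no number of the calculation. The reaction as drawn is `COCC[C:3][O:5]C.C[SiH3:8]>>COCC[C@@H:3]([O:5]C)[SiH2:8]C`. As drawn, from left to right, this step is an insertion of a singlet carbene into the Si-H bond of a hydrosilane. Partner A is `C[O:5][C:3]CCOC`, which bears C3 and O5, and partner B is `C[SiH3:8]`, which bears H8 and Si8.

Now read the drawing with me. C3 carries O5 of a methoxy group and a two-carbon chain that ends in a second methoxy group. Si8 carries a methyl group and H8. Two bonds form, C3-Si8 and C3-H8, and one breaks, Si8-H8.

What can you reason from that alone? The forecaster reasoned that a lone pair on O5 should partly fill the empty orbital on C3. That donation should calm the carbene, and it should raise the barrier. The forecaster thought that the weak, hydridic Si8-H8 bond would still hand its hydrogen readily to C3. The forecaster concluded that a real barrier would remain. Si8-H8 was thought to stretch only modestly at the saddle point. The C3-Si8 distance should still be very long there, well beyond a bonding distance. The step should be strongly exothermic, so the forecaster expected the saddle point to be early and reactant-like.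

Let us go to the geometry, and take the new carbon-silicon contact to begin with. The optimised structures have C3-Si8 at 1.91 Å at the product end of the path and C3-Si8 at 2.24 Å at the transition state. The forecast of 2.55 Å for C3-Si8 came out 0.31 Å too long.

What about the bond that has to go? In the calculation it runs from Si8-H8 at 1.49 Å at the reactant end of the path to Si8-H8 at 1.54 Å at the transition state. For this bond, the forecast of 1.58 Å for Si8-H8 came out 0.04 Å too long, which counts as a hit. The remaining contact has C3-H8 at 2.00 Å, against C3-H8 at 1.11 Å at the product end of the path.

How far has each bond come? Charges are IAO charges and bond orders are Wiberg bond orders in the IAO basis, at B3LYP-D3(BJ)/def2-SVP. The saddle point carries a C3-Si8 bond order of 0.43 at the transition state and an Si8-H8 bond order of 0.74. C3-Si8 has covered 45% of the way to its product bond order, and Si8-H8 has covered 21% of the way to its product bond order. C3-Si8 is further along than Si8-H8 at the transition state. The three forming and breaking bonds have made 28% of their change in bond order on average at the transition state. As to the position of the saddle point along the path, the blind forecast that the transition state would be early holds: this is an early transition state.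

And the energies? One convention comes ahead of them: unless something else is named, an energy here is an electronic energy at ωB97X-D/def2-TZVP on geometries from B3LYP-D3(BJ)/def2-SVP in the gas phase, and a barrier is counted from the separated molecules. For the step as a whole, you have a reaction energy of -66.6 kcal/mol in electronic energy between the separate, relaxed molecules of the two sides at ωB97X-D/def2-TZVP//B3LYP-D3(BJ)/def2-SVP in the gas phase.

What does it cost to bring the partners into this geometry? Here, the electronic distortion energy of partner A at B3LYP-D3(BJ)/def2-SVP in the gas phase, 1.6 kcal/mol, is smaller than that of partner B, 7.3 kcal/mol. Between the two, the calculation finds an electronic interaction energy of -11.7 kcal/mol between the two distorted partners at the transition state at B3LYP-D3(BJ)/def2-SVP in the gas phase.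

That leaves the height of the saddle point. Next comes a 3.2 kcal/mol barrier in electronic energy above the complex of the two partners at ωB97X-D/def2-TZVP//B3LYP-D3(BJ)/def2-SVP in the gas phase. The other starting point gives a -0.3 kcal/mol barrier in electronic energy above the separated molecules at ωB97X-D/def2-TZVP//B3LYP-D3(BJ)/def2-SVP in the gas phase. The blind forecast of 7.0 kcal/mol for the barrier in electronic energy above the separated molecules at ωB97X-D/def2-TZVP//B3LYP-D3(BJ)/def2-SVP in the gas phase came out 7.3 kcal/mol too high. The minus sign means that the saddle point lies below the separated molecules, which first bind to a complex 3.5 kcal/mol below them.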